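A: In `CO[C@H:5]1[C:6](=O)[CH:1]=[C:8]1[N+](=O)[O-]`, C5 carries the methoxy group and one hydrogen, and its neighbour C6 is the carbonyl carbon. C1 carries one hydrogen, and C8 carries the nitro group. C1 and C8 share the double bond of the ring, and C8 is also bonded to C5.

B: What is the size of that ring?

A: The reactant as drawn is a four-membered ring.

B: And what has to happen to it?

A: C6-C5 breaks. C8-C5 rises to a double bond. C6-C1 rises to a double bond, and C1-C8 drops to a single bond. Written out with labels, the step is `CO[C@H:5]1[C:6](=O)[CH:1]=[C:8]1[N+](=O)[O-]>>CO/[CH:5]=[C:8](\[N+](=O)[O-])[CH:1]=[C:6]=O`.

B: Does that give one product or two?

A: Two. The list of changing bonds is identical on both paths, and they part at the geometry of the new alkene. The Z-alkene path ends in `CO/C=C(/C=C=O)[N+](=O)[O-]`, with the methoxy group cis to the nitro group and trans to the ketene chain. The E-alkene path ends in `CO/C=C(\C=C=O)[N+](=O)[O-]`, with the methoxy group trans to the nitro group and cis to the ketene chain.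

B: From the structures alone, what would one expect of this fork?

A: The forecaster argued that the turning of the methoxy group on C5 would decide the alkene geometry. The forecaster reasoned that an outward turn would give the Z-alkene, and that an inward turn would give the E-alkene. The forecaster thought that an inward turn would force a filled oxygen orbital into the developing orbital of the breaking bond, and that this contact would be repulsive. An outward turn would let that lone pair mix weakly and favourably with the emptying orbital. The forecaster reasoned that the nitro group on C8 would sharpen this preference. The forecaster expected that the Z-alkene path would have the lower barrier, and it guessed a definite size for the gap.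

B: Now the barriers.

A: What follows is electronic energy at ωB97M-V/def2-TZVP on geometries from B3LYP-D3(BJ)/def2-SVP in the gas phase wherever nothing else is named, with each barrier counted from the reactant at its lowest located minimum. The blind forecast that the Z-alkene path would have the lower barrier holds: the barrier in electronic energy above the reactant at its lowest located minimum at ωB97M-V/def2-TZVP//B3LYP-D3(BJ)/def2-SVP in the gas phase on the Z-alkene path, 21.7 kcal/mol, is lower than that on the E-alkene path, 31.4 kcal/mol.

B: And the size of the gap?

A: The blind forecast of 6.0 kcal/mol for the gap by which the Z-alkene path would lie below the other, both barriers taken in electronic energy above the reactant at its lowest located minimum at ωB97M-V/def2-TZVP//B3LYP-D3(BJ)/def2-SVP in the gas phase, came out 3.7 kcal/mol too small.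

B: How do the two paths stand side by side, then?

A: The Z-alkene path is favoured over the E-alkene path, of the paths computed, and the barrier in electronic energy above the reactant at its lowest located minimum at ωB97M-V/def2-TZVP//B3LYP-D3(BJ)/def2-SVP in the gas phase of the Z-alkene path lies 9.7 kcal/mol below that of the E-alkene path.

B: Where do the two saddle points lie along their paths?

A: Charges are IAO charges and bond orders are Wiberg bond orders in the IAO basis, at B3LYP-D3(BJ)/def2-SVP. The transition state is central in both paths.

B: And at the breaking bond and its two carbons?

A: The two paths are about the same in the C6-C5 distance, the charge on C6 and the charge on C5, all at the transition state.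

B: What do the two alkenes come to, measured against the reactant?

A: For the pair of products, the reaction energy in electronic energy between the separate, relaxed molecules of the two sides at ωB97M-V/def2-TZVP//B3LYP-D3(BJ)/def2-SVP in the gas phase on the Z-alkene path, -7.3 kcal/mol, is higher than that on the E-alkene path, -14.7 kcal/mol.

B: And the barriers from the method behind the geometries?

A: There, the barrier in electronic energy above the reactant at its lowest located minimum at B3LYP-D3(BJ)/def2-SVP in the gas phase on the Z-alkene path, 16.2 kcal/mol, is lower than that on the E-alkene path, 26.3 kcal/mol.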